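I read the two reactants as drawn. The hydrogen member is `O=[N:8][CH2:6][NH:1][CH3:4]`, the methyl member is `C[CH:6]([N:8]=O)[NH:1][CH3:4]`. In both, C6 sits between N1 and N8. N1 carries a hydrogen and the methyl carbon C4. N8 carries a doubly bonded oxygen. The one change is the group on C6: a hydrogen in one member, a methyl group in the other.

Now the bonds. C4-N8 forms. C4-N1 breaks. C6-N8 breaks. C6-N1 rises to a double bond. The four reacting atoms make a ring of four at the saddle point. The varied group stands on C6, an atom that gives up one bond and takes on a double bond. I write the step down for the hydrogen member: `O=[N:8][CH2:6][NH:1][CH3:4]>>[NH:1]=[CH2:6].O=[N:8][CH3:4]`. The products are an imine and the nitroso compound `CN=O`; for the methyl member the imine is `[H]/N=C/C`.

What would one say from the structures alone? The forecaster reasoned that the oxygen on N8 pulls electron density away as the bond from C6 to N8 stretches. It reasoned that C6 would then turn electron-poor and lean on the lone pair of N1. A methyl group on that carbon should stabilise the transition state, the forecaster thought, and should do the same for the new double bond. The forecaster assumed that the reactant would gain something too, but that the gain at the transition state would be greater. The imine product with the methyl group was expected to be the better stabilised one as well. The forecaster judged that the methyl group would not stand between the two nitrogen atoms where C4 moves. It expected the methyl member to have the lower barrier, by a moderate margin.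

Now I need energies, and I fix the convention: barriers are counted from the reactant as the data set optimised it on its own; unless something else is named they are given in electronic energy, in the gas phase, at B3LYP-D3/TZVP. The energies are the RGD1 data set's own, at B3LYP-D3/TZVP; the set assigned each saddle point to its reaction with a trained classifier and reports no path followed from any of them at a DFT level; bond orders and charges are ours, at B3LYP-D3(BJ)/def2-SVP on the data set's geometries.

On the two barriers: the blind forecast that the methyl member would have the lower barrier holds: the barrier in electronic energy at B3LYP-D3/TZVP in the gas phase (above the reactant as the data set optimised it on its own) for the methyl member, 59.4 kcal/mol, is lower than that for the hydrogen member, 63.7 kcal/mol. For the difference the calculation gives that the barrier in electronic energy at B3LYP-D3/TZVP in the gas phase (above the reactant as the data set optimised it on its own) of the methyl member lies 4.3 kcal/mol below that of the hydrogen member. On the size of the gap: the blind forecast of 2.5 kcal/mol for the gap by which the methyl member would lie below the other, both barriers taken in electronic energy at B3LYP-D3/TZVP in the gas phase (above the reactant as the data set optimised it on its own), came out 1.8 kcal/mol too small, which counts as a hit.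

Next I look at each saddle point. For that, bond orders are Wiberg bond orders in the IAO basis, at B3LYP-D3(BJ)/def2-SVP on the data set's geometries. The group stands on C6. The bond I ask about is C6-N8, set against the two bonds of C4. In one member, at the transition state of the hydrogen member, C4-N8 is further along than C6-N8, and C4-N1 is further along than C6-N8 at the transition state of the hydrogen member. In the other, at the transition state of the methyl member, C4-N8 is further along than C6-N8, and at the transition state of the methyl member, C4-N1 is further along than C6-N8. On position, the transition state is central in both members. Side by side, the two members are about the same in the mean share of their change in bond order that the three forming and breaking bonds have made, the share of its change in bond order that C4-N8 has made, the share of its change in bond order that C4-N1 has made, the share of its change in bond order that C6-N8 has made and the synchronicity, all at the transition state.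

That leaves the product side of the step: the reaction energy in electronic energy at B3LYP-D3/TZVP in the gas phase (between the molecules of the two sides, each as the data set optimised it on its own) for the hydrogen member, 17.1 kcal/mol, is higher than that for the methyl member, 12.5 kcal/mol.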